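The question is which bonds change in the step `C[C:9]1=[CH:5][CH:4]=[C:3](c2ccncc2)[CH2:7][S:2](=O)(=O)[CH2:1]1>>C[C:9](/[CH:5]=[CH:4]\[C:3](c1ccncc1)=[CH2:7])=[CH2:1].O=[S:2]=O`, and how high its barrier is. The reactant `C[C:9]1=[CH:5][CH:4]=[C:3](c2ccncc2)[CH2:7][S:2](=O)(=O)[CH2:1]1` is a seven-membered ring that holds one sulfur atom, S2, which bears two oxygen atoms and stands between the methylene carbons C1 and C7. C1 is bonded to C9, a ring carbon that carries a methyl group, and C7 is bonded to C3, a ring carbon that carries a pyridine ring, joined through the pyridine carbon opposite its nitrogen. The step drawn here, read from left to right, is a cheletropic loss of sulfur dioxide from a 2,7-dihydrothiepine 1,1-dioxide to a hexa-1,3,5-triene whose middle double bond is cis along the chain. C4 and C5 complete the ring, each bearing one hydrogen. The reactant is drawn with double bonds at C3-C4 and C5-C9, linked by the single bond C4-C5. Both bonds to sulfur are lost in this step: C7-S2 breaks and C1-S2 breaks. S2 leaves with its two oxygen atoms as `O=S=O`. C7-C3 rises to a double bond, and C9-C1 rises to a double bond. C4-C5 rises to a double bond. C3-C4 drops to a single bond, and C5-C9 drops to a single bond. In the open chain `[CH2:1]=[C:9](C)/[CH:5]=[CH:4]\[C:3](=[CH2:7])c1ccncc1`, C1 and C7 are terminal methylene carbons, each bearing two hydrogens and double-bonded to C9 and C3 respectively. Barriers from the reactant at its lowest located minimum, in electronic energy, in the gas phase, on geometries optimised at B3LYP-D3(BJ)/def2-SVP. Between B3LYP/def2-SVP and B3LYP-D3(BJ)/def2-SVP this step's barrier moves by +1.8 kcal/mol: from 21.6 kcal/mol to 23.4 kcal/mol. The 109 steps of its class computed alike show +1.6 kcal/mol in the median for that change, eight of ten between +0.8 kcal/mol and +1.8 kcal/mol: this step lies at the upper edge of that span. For a next step computed alike expect the barrier at B3LYP-D3(BJ)/def2-SVP within 0.8 kcal/mol of its barrier at B3LYP/def2-SVP plus the class's median: eight of ten or more of the counted steps lay inside. Left as it stands, this step's 21.6 kcal/mol at B3LYP/def2-SVP lies 1.8 kcal/mol from its barrier at B3LYP-D3(BJ)/def2-SVP; adding the median gives 23.2 kcal/mol and leaves 0.2 kcal/mol: within the allowance. This step is itself among the 109 steps counted. B3LYP-D3(BJ)/def2-SVP puts this step's barrier too low: on the same geometries ωB97M-V/def2-TZVP gives 39.7 kcal/mol.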